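Left side of `N#C[C:5]1(C#N)[CH2:1][N:4]1c1cccnc1>>N#C[C-:5](C#N)[N+:4](c1cccnc1)=[CH2:1]`: C5 carries two cyano groups, N4 carries a pyridine ring, and C1 is a plain methylene with its two hydrogens. The reactant holds a three-membered ring made of two carbons and one nitrogen. On the right that ring is gone. C5-C1 breaks and N4-C1 rises to a double bond, while N4 ends up with a formal plus charge and C5 with a formal minus charge. Both cyano groups stay on C5, and the pyridine ring stays on N4. As drawn, from left to right, this step is a ring opening of an aziridine to an azomethine ylide.

Two things are open. How high does the saddle point between these two ends lie? And when I write "the barrier" of this step in a later note, which number do I mean, given that one saddle point can carry several correct values?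

Convention for these notes: the level is ωB97M-V/def2-TZVP//B3LYP-D3(BJ)/def2-SVP in the gas phase and the energies are given in electronic energy, unless something else is named; a barrier is counted from the reactant at its lowest located minimum. The calculation gives a barrier of 33.1 kcal/mol in electronic energy above the reactant at its lowest located minimum at ωB97M-V/def2-TZVP//B3LYP-D3(BJ)/def2-SVP in the gas phase for the saddle point.

Next question: what happens to that value if the geometries stay put and only the method of the energy evaluation changes? On the geometries optimised at B3LYP-D3(BJ)/def2-SVP, the saddle point's and those of the minima on both sides, the barrier in electronic energy above the reactant at its lowest located minimum in the gas phase comes to 25.0 kcal/mol at B3LYP-D3(BJ)/def2-SVP, 28.7 kcal/mol at PBE0-D3(BJ)/def2-SVP, 30.8 kcal/mol at ωB97X-D/def2-SVP, 31.5 kcal/mol at ωB97X-D/def2-TZVP and 33.1 kcal/mol at ωB97M-V/def2-TZVP. Each value can also be written as a shift against the level the geometries came from, and that is the habit I want to keep here. Taking them one at a time, going from B3LYP-D3(BJ)/def2-SVP to PBE0-D3(BJ)/def2-SVP//B3LYP-D3(BJ)/def2-SVP, in electronic energy in the gas phase, raises the barrier, counted from the reactant at its lowest located minimum, by 3.7 kcal/mol. Next in line, going from B3LYP-D3(BJ)/def2-SVP to ωB97X-D/def2-SVP//B3LYP-D3(BJ)/def2-SVP, in electronic energy in the gas phase, raises the barrier, counted from the reactant at its lowest located minimum, by 5.8 kcal/mol. And in the third of these comparisons, going from B3LYP-D3(BJ)/def2-SVP to ωB97X-D/def2-TZVP//B3LYP-D3(BJ)/def2-SVP, in electronic energy in the gas phase, raises the barrier, counted from the reactant at its lowest located minimum, by 6.5 kcal/mol.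

Last question for the barrier: what does a continuum solvent do to it? The calculation covers two solvents with two models each. Taking the one solvent, going from the gas phase to a conductor-like polarizable continuum model of acetonitrile at B3LYP-D3(BJ)/def2-SVP, in electronic energy, lowers the barrier, counted from the reactant at its lowest located minimum, by 2.0 kcal/mol. With its other model, going from the gas phase to the SMD (solvation model based on density) continuum model of acetonitrile at B3LYP-D3(BJ)/def2-SVP, in electronic energy, lowers the barrier, counted from the reactant at its lowest located minimum, by 1.9 kcal/mol. For the second solvent, going from the gas phase to a conductor-like polarizable continuum model of toluene at B3LYP-D3(BJ)/def2-SVP, in electronic energy, moves the barrier, counted from the reactant at its lowest located minimum, by 1.0 kcal/mol, which counts as about the same. With its other model, going from the gas phase to the SMD (solvation model based on density) continuum model of toluene at B3LYP-D3(BJ)/def2-SVP, in electronic energy, lowers the barrier, counted from the reactant at its lowest located minimum, by 1.2 kcal/mol.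

Which energy separates the two ends of the path? The step shows a reaction energy in electronic energy between the minima at the two ends of the path at B3LYP-D3(BJ)/def2-SVP in the gas phase that comes to -0.6 kcal/mol. The step also shows a reaction energy in electronic energy between the minima at the two ends of the path at ωB97M-V/def2-TZVP//B3LYP-D3(BJ)/def2-SVP in the gas phase that comes to 7.3 kcal/mol.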